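`FC(F)(F)[C:2]#[N+:4][S-:7].CCS(=O)(=O)[C:3]#[N:6]`

Two bonds have to be made in this step, C2-N6 and S7-C3, and you can read both off the reaction as drawn: `FC(F)(F)[C:2]#[N+:4][S-:7].CCS(=O)(=O)[C:3]#[N:6]>>CCS(=O)(=O)[c:3]1[s:7][n:4][c:2](C(F)(F)F)[n:6]1`. Take the left side first. In `FC(F)(F)[C:2]#[N+:4][S-:7]` you have a row of three atoms, C2, N4 and S7, with a triple bond between C2 and N4. The trifluoromethyl group stands on C2. Look at the formal charges: N4 carries the plus and S7 the minus. In `CCS(=O)(=O)[C:3]#[N:6]` the triple bond joins C3 and N6, and C3 bears the ethylsulfonyl group, whose sulfur is a different atom from S7.

Now the right side. What do you find in `CCS(=O)(=O)[c:3]1[n:6][c:2](C(F)(F)F)[n:4][s:7]1`? A five-membered ring, and you can walk round it: S7, N4, C2, N6, C3, and back to S7. Three of the ring atoms, S7, N4 and C2, come from the first reactant, and two, C3 and N6, from the second. The formal charges are gone, and the two groups have stayed on C2 and C3. C2-N4 and N6-C3 both stand in the ring, though no longer as triple bonds, so the drawing marks bonds made and none broken. The step drawn here, read from left to right, is a 1,3-dipolar cycloaddition of a nitrile sulfide to a nitrile.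

Two conventions for all that comes. Barriers are counted from the complex of the two partners; unless something else is named they are given in electronic energy, in the gas phase, at B3LYP-D3(BJ)/def2-SVP. Charges are IAO charges and bond orders are Wiberg bond orders in the IAO basis.

Now walk along the path. Where does the transition state lie? The transition state lies at 27% of the stretch of the path in which the bonds change. Look there at the two new bonds, C2-N6 and S7-C3: 27% into the stretch of the path in which the bonds change, the electronic energy at B3LYP-D3(BJ)/def2-SVP in the gas phase stands at 3.6 kcal/mol above the complex of the two partners; C2-N6 is 2.29 Å long (bond order 0.18), S7-C3 is 2.57 Å long (0.24).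

How high is that point? The calculation gives a 3.6 kcal/mol barrier in electronic energy above the complex of the two partners at B3LYP-D3(BJ)/def2-SVP in the gas phase. Right beside it stands a 5.2 kcal/mol barrier in electronic energy above the complex of the two partners at ωB97M-V/def2-TZVP//B3LYP-D3(BJ)/def2-SVP in the gas phase.

How far have the bond changes come there? Judged by how far the bond changes have come at the transition state, 16% on average (under 40% early, over 60% late), the transition state is early; the per cent of the stretch says where it lies on the way, which is another measure. One thing about the shape of the whole path: the path runs in two stages through a single transition state, with no minimum between them.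

Now go on along the path. What have C2-N6 and S7-C3 become toward the end of the stretch? 98% into the stretch of the path in which the bonds change, the electronic energy at B3LYP-D3(BJ)/def2-SVP in the gas phase stands at 49.3 kcal/mol below the complex of the two partners; C2-N6 is 1.41 Å long (bond order 1.19), S7-C3 is 1.84 Å long (1.10). At 98% of that stretch the path is not yet at its end: the energy there lies 10.7 kcal/mol above the minimum at the product end of the path. For this step the calculation finds a reaction energy in electronic energy between the minima at the two ends of the path at B3LYP-D3(BJ)/def2-SVP in the gas phase that comes to -60.0 kcal/mol.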